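Which bonds have to be made and broken in `CO[C:6]1=[CH:4][C:2](=O)[C@@H:3]1CC#N>>CO/[C:6]([CH:4]=[C:2]=O)=[CH:3]/CC#N`? As drawn, from left to right, this step is an electrocyclic ring opening of a cyclobutenone to a vinylketene. You have one bond to break: C2-C3, which joins the carbonyl carbon C2 to the saturated carbon C3. Does any bond form between atoms that were apart? None does. What do you see on the left? A four-membered ring of C2, C3, C6 and C4, with a double bond between C4 and C6. C2 carries the carbonyl oxygen, C4 one hydrogen, and C6 a methoxy group. C3 is a stereocentre with one hydrogen and a cyanomethyl group. What becomes of the other ring bonds? C2-C4 rises to a double bond, and that gives the ketene end of the open chain on the right, with C4 bonded to C6. C6-C3 rises to a double bond. C4-C6 drops to a single bond. Where do the two substituents stand on the right? The drawing puts the methoxy group on C6 and the cyanomethyl group on C3 on opposite sides of the C6-C3 double bond. A barrier is counted from the reactant at its lowest located minimum; every structure stays as optimised in the gas phase; a solvent model changes the energy alone; every barrier here is an electronic energy at B3LYP-D3(BJ)/def2-SVP. This step has a barrier of 27.2 kcal/mol in the gas phase and one of 29.8 kcal/mol in a conductor-like polarizable continuum model of acetonitrile; that makes a shift of +2.6 kcal/mol. In the class as counted, 919 steps, the barrier shifts by a median of +1.4 kcal/mol, in eight of ten steps by +0.4 kcal/mol to +2.1 kcal/mol; this step belongs to those counted and lies above that span. Should a further step of the class come up, add 1.4 kcal/mol to its barrier in the gas phase to estimate the one in the conductor-like model of acetonitrile, the margin being 1.0 kcal/mol (so far does the span reach from its median); the margin tells how well the one medium's barrier can stand in for the other's, nothing on the continuum model's accuracy; more than half of the median shift is margin here (1.0 kcal/mol of 1.4 kcal/mol): the direction carries to a further step, the size much less so. Taking this step as the case, 27.2 kcal/mol plus 1.4 kcal/mol is 28.6 kcal/mol; computed in the conductor-like model of acetonitrile, the barrier is 29.8 kcal/mol; the two lie 1.2 kcal/mol apart, outside the margin; without the 1.4 kcal/mol of the rule the gap is 2.6 kcal/mol.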